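A: How high is the barrier for this rhodium step?

B: Start from the drawing, and we will reach the figure by way of the shape: `[RhH:3]<-1(<-[P](C(C)(C)C)(C(C)(C)C)C(C)(C)C)(<-[C-]#[O+])(<-[C-:1]#[O+])<-[CH:4](CN([C@H](C)c2ccc(cc2)OC)CCN2CCN(CC2)C)=[CH2:5]1>>[Rh:3](<-[C-]#[O+])([C@H:4]([CH3:5])CN(CCN1CCN(C)CC1)[C@@H](c1ccc(OC)cc1)C)(<-[C-:1]#[O+])<-[P](C(C)(C)C)(C(C)(C)C)C(C)(C)C`

A: Where do the shapes and energies come from?

B: A neural network potential named OrbMol v2 supplied energies and structures.

A: What do the pointers toward the metal stand for?

B: Arrows in the drawing mark ligand atoms that lend electrons to the metal, and neighbouring carbons with arrows are held side-on as one unit.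

A: What sits on the metal?

B: At the start Rh3 carries tri-tert-butylphosphine and two carbon monoxide ligands. Rh3 also holds H3 and the alkene C4-C5. C4 carries a methylene that leads to a tertiary amine. That amine bears a stereogenic methoxyphenyl ethyl group and an ethylene chain ending in a methylpiperazine ring.

A: Which atoms move?

B: By the drawing, C5-H3 forms, and Rh3-H3 and Rh3-C5 break. What happens here is a hydride shift from rhodium to the end carbon of a bound alkene. C5 ends as a methyl group, and C4 stays on Rh3 as an alkyl carbon, now a stereocentre. The phosphine and the carbon monoxide ligands stay on the metal.

A: Does the alkene already point at H3?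

B: The alkene starts turned across the bond from Rh3 to H3 and must line up on the way.

A: What happens to the metal's bonds along the way?

B: Rh3-H3 moves from 1.56 Å at the start to 1.62 Å at the saddle. Rh3-C5 reads 2.30 Å at the saddle point. Rh3-C4 is 2.21 Å at the saddle point.

A: And the carbon monoxide that carries the label C1?

B: At the start Rh3-C1 is 1.94 Å, at the transition state 1.89 Å.

A: How does the new bond develop?

B: C5-H3 runs from 1.60 Å in the transition state to 1.09 Å at the end.

A: What becomes of the alkene carbons?

B: C4-C5 goes from 1.39 Å at the start to 1.41 Å in the transition structure and to 1.53 Å at the end.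

A: What angles frame the moving hydrogen?

B: At the saddle point the angle C4-Rh3-H3 comes to 79°. The angle Rh3-H3-C5 is 91° in the transition state.

A: How were the energies corrected?

B: OrbMol v2 aims to copy ωB97M-V/def2-TZVPD, and a small network taught at this level on similar steps corrected its electronic energies.

A: On what scale do we read them, and what is the answer to my opening question?

B: The scale is gas-phase electronic energy, from the starting form. The step faces a 16.4 kcal/mol barrier. The barrier comes from one starting conformer.

A: Where does the step finish?

B: The step ends 3.4 kcal/mol below its start.

A: What stays outside these figures?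

B: Zero-point energy is missing from the electronic energies, and a hydrogen moves in this step. Forms with the ligands rearranged were not computed.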